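`c1cc(-c2cnc[c:6]([N:3]=[N+:5]=[N-:2])[n:1]2)co1`

Let us start with what the drawing gives us. An azide chain sits on C6 of a pyrazine ring, joined through N3, with N5 in the middle and N2 at the free end. Beside C6 in the same ring stands N1, and the carbon on the other side of N1 carries a furan ring. Here is the step as drawn: `c1cc(-c2cnc[c:6]([N:3]=[N+:5]=[N-:2])[n:1]2)co1>>c1cc(-c2cnc[c:6]3[n:3][n:5][n:2][n:1]23)co1`. As drawn, from left to right, this step is an azide-tetrazole ring closure.

What has to change? N1-N2 forms, and that closes a new ring onto the old one. The product has a five-membered ring fused to the six-membered ring. No drawn bond breaks.

What should the climb look like from the structures alone? The forecaster reasoned that the lone pair on N1 would attack N2. It reasoned that the two ring nitrogens would make that lone pair a weak donor, which would push the barrier up. The forecaster thought the furan ring would return some electron density to N1. It expected the polarity of the azide to work against the attack, since N2 would carry negative charge. The forecaster argued that the chain would have to bend to open an acceptor orbital on N2. It expected the azide at its minimum to point away from N1, so rotation and bending would add to the climb. The forecaster pictured the new bond at the saddle point as still stretched beyond its final length. It expected that bond to be short enough to commit the lone pair.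

Now to the saddle point. The optimised structure has N1-N2 measuring 1.96 Å at the transition state. The forecast of 2.02 Å for N1-N2 came out 0.06 Å too long, which counts as a hit. In the finished ring we have N1-N2 measuring 1.35 Å at the product end of the path.

We need a yardstick for the bonding: the bond orders are of Wiberg's kind, in the IAO basis and the charges are IAO charges, at B3LYP-D3(BJ)/def2-SVP. Back at the saddle point the calculation shows a bond order of 0.47 for N1-N2 at the transition state, and N1-N2 has covered 38% of the way to its product bond order. The saddle point is early. Along the azide chain the same structure has a bond order of 1.20 for C6-N3 at the transition state and a bond order of 2.07 for N5-N2. How does the path run from end to end? The path runs in one stage.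

How high is the climb? We fix the convention here: unless the sentence names something else, read every energy as electronic energy at ωB97M-V/def2-TZVP on geometries from B3LYP-D3(BJ)/def2-SVP in the gas phase and every barrier as measured from the reactant at its lowest located minimum. The climb comes out as a 20.3 kcal/mol barrier above the reactant at its lowest located minimum, in electronic energy at ωB97M-V/def2-TZVP//B3LYP-D3(BJ)/def2-SVP in the gas phase. For the height of the climb, the blind forecast of 19.0 kcal/mol for the barrier in electronic energy above the reactant at its lowest located minimum at ωB97M-V/def2-TZVP//B3LYP-D3(BJ)/def2-SVP in the gas phase came out 1.3 kcal/mol too low, which counts as a hit. Where does the step end? The calculation closes it with a -3.6 kcal/mol reaction energy between the reactant and the product, each at its lowest located minimum, in electronic energy at ωB97M-V/def2-TZVP//B3LYP-D3(BJ)/def2-SVP in the gas phase.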